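What the forecaster could see was the drawn structures, the bonds that change, the level and the medium. What it could not see was any number from the calculation: no barrier, no length at the saddle point, no bond order and no charge.

The reactant `CCC[C:2]1=[C:6](C)[CH2:9][S:5](=O)(=O)[CH2:8]1` is a five-membered ring of four carbons and one sulfur. S5 carries two oxygens and is bound to the methylene carbons C8 and C9, which are joined in turn to C2 and C6. A double bond links C2 and C6, with a propyl group on C2 and a methyl group on C6. C9-S5 and C8-S5 break, and sulfur dioxide leaves with both oxygens. C2-C8 rises to a double bond, C9-C6 rises to a double bond, and C6-C2 drops to a single bond. The carbon product is the diene `C=C(C)C(=C)CCC`.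

From these structures the forecaster expected both carbon-sulfur bonds to stretch in one motion. The forecaster reasoned that the propyl and methyl groups on the internal carbons would do little at C8 and C9. Both carbon-sulfur bonds should then reach much the same length at the saddle point. The forecaster pictured that saddle roughly midway between the closed ring and the separated fragments, a central transition state. The forecaster reasoned that the barrier would come from breaking two strong carbon-sulfur bonds at once, with the conjugation of the diene gained only late. The forecaster expected the entropy of the loosening fragments to trim the free-energy barrier somewhat. The forecaster concluded with a figure for the barrier and a length for each of the two bonds.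

The calculation supplies a saddle point to set against this. It carries a single imaginary frequency of 324i cm-1, and along the path the bonds change in one stage.

On the C9 side the optimised structures have C9-S5 at 1.83 Å at the reactant end of the path and C9-S5 at 2.23 Å at the transition state. The forecast of 2.37 Å for C9-S5 came out 0.14 Å too long, which counts as a hit. The C8 side has C8-S5 at 1.83 Å at the reactant end of the path and C8-S5 at 2.38 Å at the transition state. The forecast of 2.40 Å for C8-S5 came out 0.02 Å too long, which counts as a hit. C9-S5 makes up 50% of the stretching of the two breaking bonds in the imaginary mode, and C8-S5 makes up 50% of the stretching of the two breaking bonds in the imaginary mode.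

How far have the bonds come at the saddle point? The charges are IAO charges and the bond orders are of Wiberg's kind, in the IAO basis, at B3LYP-D3(BJ)/def2-SVP. The two bonds to sulfur show a bond order of 0.39 for C9-S5 at the transition state and a bond order of 0.31 for C8-S5. Along the carbon framework the saddle point shows a bond order of 1.34 for C9-C6, a bond order of 1.40 for C2-C8 and a bond order of 1.41 for C6-C2. In terms of progress, C9-S5 stands at 52% of its change in bond order, and C8-S5 stands at 59% of its change in bond order. The two breaking bonds have made 55% of their change in bond order on average, with a synchronicity of 0.94 at the transition state. On the position of the saddle point, the blind forecast that the transition state would be central holds: the saddle point is central.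

Next come the charges. The path takes sulfur from a charge of 1.92 e on S5 at the reactant end of the path to a charge of 1.51 e on S5 at the transition state. It takes C9 from a charge of -0.45 e on C9 at the reactant end of the path to a charge of -0.34 e on C9 at the transition state. It takes C8 from a charge of -0.44 e on C8 at the reactant end of the path to a charge of -0.32 e on C8 at the transition state.

The energies remain. What follows is free energy (low modes after Grimme, 1 M) at ωB97M-V/def2-TZVP on geometries from B3LYP-D3(BJ)/def2-SVP in the gas phase wherever nothing else is named, with each barrier counted from the reactant at its lowest located minimum. The step as a whole carries a reaction energy of 5.2 kcal/mol in free energy (low modes after Grimme, 1 M) between the separate, relaxed molecules of the two sides at ωB97M-V/def2-TZVP//B3LYP-D3(BJ)/def2-SVP in the gas phase. Two continuum treatments can be set beside the isolated molecule: going from the gas phase to the SMD (solvation model based on density) continuum model of acetonitrile at B3LYP-D3(BJ)/def2-SVP, in electronic energy, raises the barrier, counted from the reactant at its lowest located minimum, by 1.6 kcal/mol, and going from the gas phase to the SMD (solvation model based on density) continuum model of toluene at B3LYP-D3(BJ)/def2-SVP, in electronic energy, moves the barrier, counted from the reactant at its lowest located minimum, by 0.9 kcal/mol, which counts as about the same. For the climb itself, with the saddle point and the minima on both sides kept as optimised at B3LYP-D3(BJ)/def2-SVP, the barrier in free energy (low modes after Grimme, 1 M) above the reactant at its lowest located minimum in the gas phase comes to 18.8 kcal/mol at B3LYP-D3(BJ)/def2-SVP, 23.6 kcal/mol at B3LYP-D3(BJ)/def2-TZVP, 28.3 kcal/mol at M06-2X/6-31G(d), 30.1 kcal/mol at M06-2X/def2-TZVP and 32.1 kcal/mol at ωB97M-V/def2-TZVP. The blind forecast of 33.0 kcal/mol for the barrier in free energy (low modes after Grimme, 1 M) above the reactant at its lowest located minimum at ωB97M-V/def2-TZVP//B3LYP-D3(BJ)/def2-SVP in the gas phase came out 0.9 kcal/mol too high, which counts as a hit.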